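`CC[N:1]=[N+:7]=[N-:2].COC(=O)[C:8]#[C:5]C(F)(F)F`

Student: How high is the barrier when these two molecules close to the triazole, and what does the transition state look like?

Tutor: Let me begin with a forecaster who had only the drawn structures to go on. The forecaster thought at once of a cycloaddition in which both ends of the azide would close onto the alkyne in a single transition state. It reasoned that the ester group and the trifluoromethyl group should leave the alkyne poor in electrons, so that the filled orbital of the azide would donate into the empty orbital of the alkyne. From this the forecaster expected a barrier below that of a plain alkyne. On the two new bonds, the forecaster mistakenly argued that N2 should be the more nucleophilic end of the azide (that end is the substituted nitrogen, N1) and that C8 should be the carbon most depleted by the carbonyl (which in fact chiefly depletes the far carbon, C5). It therefore expected N2-C8 to be the shorter contact at the transition state. N1-C5 was expected to be the longer one, since N1 was wrongly thought to be less nucleophilic and the ethyl and trifluoromethyl groups would get in each other's way. The forecaster judged that both contacts would still be long while the alkyne and the azide should already have bent, and it concluded that the transition state would be central.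

Now to the molecules themselves. In what follows, partner A is `CC[N:1]=[N+:7]=[N-:2]`, which bears N1, N2 and N7, and partner B is `COC(=O)[C:8]#[C:5]C(F)(F)F`, which bears C5 and C8. The drawn reaction is `CC[N:1]=[N+:7]=[N-:2].COC(=O)[C:8]#[C:5]C(F)(F)F>>CC[n:1]1[n:7][n:2][c:8](C(=O)OC)[c:5]1C(F)(F)F`. Two bonds form, N1-C5 and N2-C8, and the product `CC[n:1]1[n:7][n:2][c:8](C(=O)OC)[c:5]1C(F)(F)F` holds a ring of five atoms as drawn. C5 carries the trifluoromethyl group and C8 the ester group; N1 carries the ethyl group.

Geometry comes before energy. The optimised saddle point has N1-C5 measuring 2.07 Å at the transition state. On that contact, the forecast of 2.35 Å for N1-C5 came out 0.28 Å too long. The other contact appears as N2-C8 measuring 2.29 Å. The forecast of 2.15 Å for N2-C8 came out 0.14 Å too short, which counts as a hit. But the guess that N2-C8 would be the shorter contact does not hold: N1-C5 is the shorter one. For scale, the finished ring shows N1-C5 measuring 1.36 Å at the product end of the path and N2-C8 measuring 1.36 Å.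

How far have the bonds come at that point? A word on conventions is needed: charges are IAO charges and bond orders are Wiberg bond orders in the IAO basis, at B3LYP-D3(BJ)/def2-SVP. By that count, N1-C5 has made 25% of its change in bond order at the transition state, and N2-C8 has made 18% of its change in bond order. Over the pair, the two forming bonds have made 22% of their change in bond order on average. As to where the saddle point lies on the path, the blind forecast that the transition state would be central does not hold: the saddle point is early.

The orbitals and the flow of charge are next. In the computed frontier orbitals, the gap from the HOMO of partner A to the LUMO of partner B at B3LYP-D3(BJ)/def2-SVP, 4.9 eV, is smaller than the gap from the HOMO of partner B to the LUMO of partner A at B3LYP-D3(BJ)/def2-SVP, 7.7 eV. At the saddle point partner A has given up 0.14 e of charge at the transition state, and partner B has taken up 0.14 e of charge at the transition state.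

What does it cost to bring each partner into its shape at the saddle point? Before any energy, the convention: barriers are counted from the complex of the two partners; unless something else is named they are given in electronic energy, in the gas phase, at B3LYP-D3(BJ)/def2-TZVP//B3LYP-D3(BJ)/def2-SVP. For the bending of the two molecules, the electronic distortion energy of partner A at B3LYP-D3(BJ)/def2-SVP in the gas phase, 15.2 kcal/mol, is larger than that of partner B, 9.2 kcal/mol. Set against this cost is an electronic interaction energy of -18.7 kcal/mol between the two distorted partners at the transition state at B3LYP-D3(BJ)/def2-SVP in the gas phase.

You may also ask what a surrounding medium does. In the calculation, going from the gas phase to the SMD (solvation model based on density) continuum model of acetonitrile at B3LYP-D3(BJ)/def2-SVP, in electronic energy, moves the barrier, counted from the separated molecules, by 0.2 kcal/mol, which counts as about the same. Likewise, going from the gas phase to the SMD (solvation model based on density) continuum model of toluene at B3LYP-D3(BJ)/def2-SVP, in electronic energy, moves the barrier, counted from the separated molecules, by 0.2 kcal/mol, which counts as about the same.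

Beyond the saddle point lies the triazole, with a -65.7 kcal/mol reaction energy in electronic energy between the minima at the two ends of the path at B3LYP-D3(BJ)/def2-TZVP//B3LYP-D3(BJ)/def2-SVP in the gas phase.

That leaves your question about the height of the climb. The calculation finds a 15.9 kcal/mol barrier in electronic energy above the complex of the two partners at B3LYP-D3(BJ)/def2-TZVP//B3LYP-D3(BJ)/def2-SVP in the gas phase. Against that number, the blind forecast of 15.5 kcal/mol for the barrier in electronic energy above the complex of the two partners at B3LYP-D3(BJ)/def2-TZVP//B3LYP-D3(BJ)/def2-SVP in the gas phase came out 0.4 kcal/mol too low, which counts as a hit.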